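Bonds to make, bonds to break: the labels in `C/[N+:1]([CH2-:2])=[CH:9]/C#N.O=[N+]([O-])[CH:3]=[CH2:8]>>C[N:1]1[CH2:2][C@H:3]([N+](=O)[O-])[CH2:8][C@@H:9]1C#N` name them. The step drawn here, read from left to right, is a 1,3-dipolar cycloaddition of an azomethine ylide to an alkene. One molecule on the left is the ylide, drawn with a positive charge on N1 and a negative charge on its methylene end, C2. Its other reacting end, C9, carries the cyano group and is joined to N1 by a double bond. The partner on the left is nitroethene, whose C3 carries the nitro group and whose C8 is a bare methylene end. C8-C3 is its double bond. On the right stands a single molecule, a pyrrolidine: a saturated five-membered ring of one nitrogen and four carbons. Two bonds form. C9-C8 joins the cyano-bearing carbon of the ylide to the methylene end of the alkene, and C2-C3 joins the methylene end of the ylide to the nitro-bearing carbon. No pair of atoms comes apart. C8-C3 drops to a single bond, the double bond drawn at N1 is a single bond in the product, and the product has no formal charge on N1 or C2. The nitro group ends up on C3 and the cyano group on C9, two ring carbons with C8 between them. C3 and C9 are stereocentres in the product, each drawn with a defined configuration. Each reaction energy is the difference between the separate, relaxed molecules of the two sides: what the product side has, less what the reactant side has; the class is one in which two molecules become one; the level is B3LYP-D3(BJ)/def2-SVP in the gas phase, for geometries and harmonic frequencies too. This step has an electronic reaction energy of -59.0 kcal/mol; with zero-point energy it stands at -53.6 kcal/mol: a correction of +5.4 kcal/mol. Zero-point energy is what vibrations hold even at absolute zero; where two molecules join, part of their translation and rotation turns into new vibrations, which add to the product side's zero-point energy. Taking every class together, over 22,029 computed steps in which two molecules become one, none larger than 28 non-hydrogen atoms, around a median of +4.5 kcal/mol, four in five of the corrections lie from +3.4 kcal/mol to +5.6 kcal/mol; for a similar step of a class not counted here: add 4.5 kcal/mol to its electronic reaction energy; margin 1.1 kcal/mol. That margin comes from the classes counted, most of them cycloadditions, and holds less often outside them. For the 449 steps counted in this class alone the correction has a median of +5.2 kcal/mol and spans +4.6 kcal/mol to +6.3 kcal/mol in four cases of five; this step lies inside that range. The reaction energy with zero-point energy of a further step of this class is estimated by its electronic reaction energy plus 5.2 kcal/mol, the margin being 1.1 kcal/mol, that range's farthest reach from its median; neither margin says how accurate a reaction energy is at this level: each measures the spread of the correction. Here the rule by the count of molecules yields -54.5 kcal/mol and the calculation -53.6 kcal/mol: a gap of 0.9 kcal/mol, inside that rule's margin of 1.1 kcal/mol. The class's rule, worked likewise: -59.0 kcal/mol plus 5.2 kcal/mol gives -53.8 kcal/mol, 0.2 kcal/mol from the computed -53.6 kcal/mol, inside the class's margin of 1.1 kcal/mol; on this step the class's rule is the closer of the two.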